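Look at the groups on the reacting atoms in this reaction: `C[CH:4]=[N+:7]=[N-:5].COC[C:9](C)=[S:3]>>COC[C@:9]1(C)[N:5]=[N:7][C@@H:4](C)[S:3]1`. The step drawn here, read from left to right, is a 1,3-dipolar cycloaddition of a diazo compound to a thiocarbonyl group. What is the diazo compound? It is `C[CH:4]=[N+:7]=[N-:5]`: C4 carries a methyl group and one hydrogen and is double-bonded to N7, which bears the formal positive charge, and the terminal N5 bears the formal negative charge. And its partner? It is `COC[C:9](C)=[S:3]`: C9 carries a methyl group and a methoxymethyl group, bears no hydrogen, and is double-bonded to S3. That second group reaches C9 through its methylene carbon, and its oxygen carries a methyl group. What stands on the other side? You find one molecule, `COC[C@:9]1(C)[N:5]=[N:7][C@@H:4](C)[S:3]1`, a five-membered ring of one sulfur, two nitrogens and two carbons. Which bonds are new? C4-S3 forms, and N5-C9 forms. Which are gone? As drawn, none breaks outright: C4-N7 drops to a single bond, and S3-C9 drops to a single bond. The formal charges on N7 and N5 are absent from the product. C4 and C9 are both stereocentres there, each drawn with a defined configuration.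

By reaction energy is meant the difference between the separate, relaxed molecules of the two sides; the energies are electronic, in the gas phase; the two levels differ in how the energy is computed, not in the structures: the geometries are those of B3LYP-D3(BJ)/def2-SVP. At B3LYP/def2-SVP this step's reaction energy is -26.9 kcal/mol; at B3LYP-D3(BJ)/def2-SVP it is -34.3 kcal/mol: the reaction energy shifts by -7.4 kcal/mol. Within the class, over 71 counted steps, the shift has a median of -8.1 kcal/mol, eight of ten from -9.5 kcal/mol to -6.2 kcal/mol; this step, one of those counted, lies inside that span. As to a further step of the class, the reaction energy at B3LYP-D3(BJ)/def2-SVP is estimated as the one at B3LYP/def2-SVP less 8.1 kcal/mol, give or take 1.9 kcal/mol, that span's farthest reach from its median; such a margin covers the move from one level to the other and says nothing of the error left at the second. This step by the rule: -26.9 kcal/mol less 8.1 kcal/mol comes to -35.0 kcal/mol; the calculation at B3LYP-D3(BJ)/def2-SVP has -34.3 kcal/mol; the two values lie 0.7 kcal/mol apart, inside the margin.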